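What has to happen to the bonds in `CC(=O)[CH:5]=[N+:3]=[N-:7].C[C:8](CO)=[CH2:6]>>CC(=O)[C@@H:5]1[N:3]=[N:7][CH2:6][C@@:8]1(C)CO`, and how much does its barrier depend on the way it is computed?

Two bonds have to be made: C5-C8 forms and N7-C6 forms. Two double bonds are given up in exchange: C5-N3 drops to a single bond and C8-C6 drops to a single bond. As drawn, from left to right, this step is a 1,3-dipolar cycloaddition of a diazo compound to an alkene.

Let us take the partners one at a time. The diazo compound is `CC(=O)[CH:5]=[N+:3]=[N-:7]`. Its chain of three atoms runs C5, N3, N7. N3 carries the formal positive charge and N7 the formal negative charge, and both links of the chain are drawn as double bonds. C5 bears one hydrogen and an acetyl group, whose carbonyl carbon is bonded directly to C5. N7 is the open end of the chain and carries no substituent.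

The alkene is `[CH2:6]=[C:8](C)CO`. Its double bond joins C8 and C6. C6 is a methylene end with two hydrogens. C8 bears a methyl group and a hydroxymethyl group, and it has no hydrogen of its own. The two ends of the chain meet the two ends of the double bond: C5 goes to the substituted carbon C8, and N7 goes to the methylene carbon C6.

The product `CC(=O)[C@@H:5]1[N:3]=[N:7][CH2:6][C@@:8]1(C)CO` holds a new five-membered ring, closed by the two new bonds, with N3 and N7 doubly bonded to each other and free of formal charge. C5 now bears its hydrogen and acetyl group on the ring, C8 its methyl and hydroxymethyl groups, and both are drawn as stereocentres.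

Both barriers are electronic energies in the gas phase, counted from the separated molecules, on geometries from B3LYP-D3(BJ)/def2-SVP. Between B3LYP/def2-SVP and B3LYP-D3(BJ)/def2-SVP this step's barrier moves by -9.8 kcal/mol: from 22.7 kcal/mol to 12.9 kcal/mol. Of its class 633 steps are computed alike: for them that move has a median of -8.4 kcal/mol, and eight of ten lie between -10.2 kcal/mol and -6.8 kcal/mol: this step lies inside that span. What to allow for on a next step of this class computed alike: 1.8 kcal/mol around the barrier at B3LYP/def2-SVP with the class's median added, as in eight of ten or more of these steps. For this step too the sum came within the allowance: 14.3 kcal/mol, 1.4 kcal/mol from its barrier at B3LYP-D3(BJ)/def2-SVP.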